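In `C[C@H:9]([C:1](C(=O)C(F)(F)F)=[O:4])[Si:5](C)(C)C>>C/[CH:9]=[C:1](\C(=O)C(F)(F)F)[O:4][Si:5](C)(C)C` the new bond Si5-O4 forms. Si5-C9 breaks in the same step. The step drawn here, read from left to right, is a 1,3-shift of a silyl group from carbon to oxygen. The reactant `C[C@H:9]([C:1](=[O:4])C(=O)C(F)(F)F)[Si:5](C)(C)C` is an open-chain diketone with its two carbonyl carbons directly bonded to each other. One of them is C1, which bears the carbonyl oxygen O4, and the other carries a trifluoromethyl group. C9, the neighbour of C1, bears a hydrogen, a methyl group and a trimethylsilyl group whose silicon is Si5. With C1 as its fourth substituent, C9 is a stereocentre, and the drawing gives its configuration. The product `C/[CH:9]=[C:1](/[O:4][Si:5](C)(C)C)C(=O)C(F)(F)F` is a silyl enol ether, in which the trimethylsilyl group sits on O4. C1-O4 drops to a single bond, and C9-C1 rises to a double bond. In the product C9 carries its hydrogen and methyl group and has ceased to be a stereocentre. C1 carries O4 and the carbonyl carbon of the trifluoroacetyl group. The alkene is drawn with the methyl group on C9 and O4 on C1 on opposite sides of the double bond. Only the level of the energy changes: the geometries are those of B3LYP-D3(BJ)/def2-SVP; electronic energies in the gas phase are used throughout; by reaction energy is meant the difference between the reactant and the product, each at its lowest located minimum. At B3LYP-D3(BJ)/def2-SVP this step's reaction energy is -14.7 kcal/mol; at ωB97M-V/def2-TZVP it is -15.1 kcal/mol; that is a shift of -0.4 kcal/mol. Among the 203 steps counted for this class, the shift has a median of -1.8 kcal/mol, eight of ten from -2.6 kcal/mol to -0.4 kcal/mol; this step, one of those counted, lies at the upper end of that span. As to a further step of the class, its reaction energy at B3LYP-D3(BJ)/def2-SVP less 1.8 kcal/mol stands for the one at ωB97M-V/def2-TZVP, usually to within 1.4 kcal/mol, that span's farthest reach from its median; the margin is on the shift between the two levels alone, not on how accurate either level is. This step by the rule: -14.7 kcal/mol less 1.8 kcal/mol comes to -16.5 kcal/mol; at ωB97M-V/def2-TZVP the calculation gives -15.1 kcal/mol; 1.4 kcal/mol apart, inside the margin.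

How often such an estimate holds was counted on some computed cases of the class; for further cases it may hold less often.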